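In `N[C:5]1([OH:3])OC[C:6]1=O>>N[C:5](OC[CH:6]=O)=[O:3]` one bond has to be made and two broken: C6-H3 forms, while O3-H3 and C5-C6 break. Steps of two public data sets, computed anew, with the same pattern of forming, breaking and order-changing bonds between the same elements make up its class. The reactant is a four-membered ring built from C5, C6, one ring oxygen and one methylene carbon, with C5 bonded to both C6 and the ring oxygen. C6 is a ketone carbon: it carries a carbonyl oxygen, is bonded to the methylene carbon and to C5, and has no hydrogen on it. C5 has four neighbours and no hydrogen: the ring oxygen, C6, the nitrogen of an amino group and O3, the oxygen of a hydroxyl group whose hydrogen is H3. In the step, O3-H3 breaks and H3 passes to C6, where C6-H3 forms. C5-C6 breaks in the same step, and the ring opens there. C5-O3 rises to a double bond. At the saddle point the reacting atoms C5, O3, H3 and C6 form a ring of four atoms. The amino group stays on C5, the ring oxygen keeps its bonds to C5 and to the methylene carbon, and the carbonyl oxygen stays on C6. The product is an open chain. New in it are an aldehyde group at C6, which now bears the former H3, and a carbamate group at C5, which now bears O3 as a carbonyl oxygen. The former ring oxygen links these two ends through the methylene carbon. Both barriers are electronic energies in the gas phase, counted from the minimum at the reactant end of the path, on geometries from B3LYP-D3(BJ)/def2-SVP. +0.5 kcal/mol: by so much this step's barrier moves from M06-2X/def2-TZVP, 43.3 kcal/mol, to ωB97M-V/def2-TZVP, 43.8 kcal/mol. That move has a median of -0.3 kcal/mol in its class (194 steps computed alike) and runs from -1.2 kcal/mol to 0.0 kcal/mol in eight of ten: this step lies over the upper end of that span. Between M06-2X/def2-TZVP and ωB97M-V/def2-TZVP the class's median move is small, -0.3 kcal/mol: on a next step of this class computed alike it is the allowance that counts: 0.9 kcal/mol around the barrier at M06-2X/def2-TZVP with the median added, as in eight of ten or more of these steps. On this step itself 43.3 kcal/mol with the median added gives 43.0 kcal/mol, 0.8 kcal/mol from the 43.8 kcal/mol at ωB97M-V/def2-TZVP: within that allowance; the allowance is the longer of the span's two sides, so a step beyond the span's nearer end can still lie within the allowance; with nothing added the two barriers lie 0.5 kcal/mol apart; this step is itself among the 194 steps counted.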